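`FC(F)(F)/[CH:2]=[CH:5]/[CH:3]=[CH2:7].N#CCOC(=O)[CH:1]=[CH2:9]`

Which bonds have to be made and which broken among C7, C9, C2 and C1? Read them off the reaction as drawn: `FC(F)(F)/[CH:2]=[CH:5]/[CH:3]=[CH2:7].N#CCOC(=O)[CH:1]=[CH2:9]>>N#CCOC(=O)[C@@H:1]1[C@H:2](C(F)(F)F)[CH:5]=[CH:3][CH2:7][CH2:9]1`. As drawn, from left to right, this step is a Diels-Alder reaction.

Start on the left, where you have two molecules. The first, `[CH2:7]=[CH:3]/[CH:5]=[CH:2]/C(F)(F)F`, is a chain of four carbons running C2, C5, C3, C7, with double bonds at C5-C2 and C7-C3. The second, `[CH2:9]=[CH:1]C(=O)OCC#N`, is the cyanomethyl ester of acrylic acid: its double bond joins C9 to C1, and the ester oxygen carries a methylene group bearing a cyano group.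

What stands on the right? One molecule, `N#CCOC(=O)[C@H]1CCC=C[C@H]1C(F)(F)F`, built on a ring of six carbons.

Which bonds are new? C7-C9 forms, and C2-C1 forms. Each of them joins an end of the chain to an end of the double bond of the ester.

And which are gone? You will find no pair of atoms that comes apart entirely. Instead, C5-C2 drops to a single bond, C7-C3 drops to a single bond, and C9-C1 drops to a single bond. C3-C5 rises to a double bond, the one double bond of the ring.

Now look at what the reacting atoms carry. C7 and C9 are methylene ends, with two hydrogens each. C5 and C3 carry one hydrogen each. C2 carries the trifluoromethyl group and one hydrogen, and C1 carries the ester group and one hydrogen. On the product side, C1 and C2 are neighbouring ring atoms, and the drawing gives each of them a defined configuration.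

One set of geometries, optimised at B3LYP-D3(BJ)/def2-SVP, serves both levels; the energies are electronic, in the gas phase; reaction energies are differences between the separate, relaxed molecules of the two sides. At B3LYP/def2-SVP this step's reaction energy is -37.2 kcal/mol; at B3LYP-D3(BJ)/def2-SVP it is -46.7 kcal/mol; that is a shift of -9.5 kcal/mol. Within the class, over 4,069 counted steps, the median shift is -9.3 kcal/mol, with eight of ten between -11.3 kcal/mol and -7.7 kcal/mol; this step, one of those counted, lies inside that span. Given a further step of the class, the estimate of the reaction energy at B3LYP-D3(BJ)/def2-SVP is the value at B3LYP/def2-SVP less 9.3 kcal/mol, allowing 2.0 kcal/mol, as far as that span reaches from the median; what the margin covers is the shift's spread among the counted steps, not the error of either level. Worked on this step, -37.2 kcal/mol less 9.3 kcal/mol makes -46.5 kcal/mol; at B3LYP-D3(BJ)/def2-SVP the calculation gives -46.7 kcal/mol; the difference, 0.2 kcal/mol, is inside the margin.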